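`CC(=O)[CH:1]=[N+:4]=[N-:2].CS/[CH:8]=[CH:6]/C`

How far along its path does the saddle point of this step lie, and does that go with the other steps of its class?

Let us begin with the ring of atoms in which the bonds change: at the saddle point the reacting atoms C1, N4, N2, C6 and C8 form a ring of five. Here is the reaction as drawn, with those labels on it: `CC(=O)[CH:1]=[N+:4]=[N-:2].CS/[CH:8]=[CH:6]/C>>CS[C@H:8]1[C@H:1](C(C)=O)[N:4]=[N:2][C@@H:6]1C`.

As drawn, from left to right, this step is a 1,3-dipolar cycloaddition of a diazo compound to an alkene.

Take the left side atom by atom. In the diazo compound, C1 carries one hydrogen and an acetyl group, and a double bond joins it to N4. N4 bears a formal positive charge and is double-bonded to the terminal atom N2, which bears a formal negative charge. That makes a chain of three atoms, with C1 and N2 as its ends. The alkene has its double bond between C8 and C6. C8 carries one hydrogen and a methylthio group, with the sulfur attached directly to C8. C6 carries one hydrogen and a methyl group. These two groups are drawn trans across the double bond.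

Now match the ends of the chain to the alkene carbons. On the right, C1 is bonded to C8 and N2 is bonded to C6. Two bonds form, then: C1-C8 and N2-C6. Nothing breaks outright in the drawing. C1-N4 drops to a single bond, and C8-C6 drops to a single bond. Between N4 and N2 the drawing has a double bond on each side of the arrow, and the formal charges on those two atoms are gone on the right.

The product is a neutral five-membered ring that holds a nitrogen-nitrogen double bond. Walk round it: C1, N4, N2, C6, C8, and back to C1. Now look at what the ring bears. The acetyl group stands on C1, next to N4, and it appears unchanged on the right. The methylthio group stands on C8, which lies between C1 and C6. The methyl group stands on C6, next to N2. Each of these three ring carbons keeps its one hydrogen.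

A bond's progress is the share made of its change in Wiberg bond order from end to end of the path; the energies, electronic, in the gas phase, at B3LYP-D3(BJ)/def2-SVP, count from the complex of the two partners. The barrier comes to 23.7 kcal/mol, the reaction energy to -18.0 kcal/mol. At the saddle point C1-C8 measures 2.27 Å (bond order 0.34) and N2-C6 measures 2.13 Å (bond order 0.38). The 657 steps of its class, computed alike, have a median of 34% for how far the two forming bonds have come at the saddle point, and eight of ten lie between 27% and 39%; here it is 37% on the mean: this step lies inside that span. These steps split at their median reaction energy, -23.3 kcal/mol: the more downhill half has its saddle points at a median of 32%, the other half at 37%: in this class the bonds have come less far at the saddle points of the more downhill steps; this step is of the less downhill half. Three classes computed alike, in the order of their median reaction energies, each with that median and with the median of how far the bonds have come at its saddle points: a 1,3-dipolar cycloaddition of a nitrile imine to an alkyne, 149 steps: -107.9 kcal/mol, 15%; this step's class, 657 steps: -23.3 kcal/mol, 34%; a loss of carbon monoxide from a furan-2,3-dione to an alpha-oxoketene, 158 steps: +18.8 kcal/mol, 69%. On a next step of this step's class allow for 7 points to either side of the class's median: eight of ten or more of its steps lie within that; less far the more downhill that next step is. For steps of this kind the more reliable ωB97M-V/def2-TZVP puts the reaction energy about 8 kcal/mol lower than B3LYP-D3(BJ)/def2-SVP does, which would make it about -26 kcal/mol for this step. At ωB97M-V/def2-TZVP the median reaction energy for this step's class would be about -31 kcal/mol in place of -23.3 kcal/mol.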